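Question: for the addition of `C[C:8]#[N+:4][O-:7]` to `O=C1C=CC(=O)[C:3](F)=[CH:6]1`, describe how the bonds change along the computed path, locate the transition state, and give the barrier.

Two bonds have to be made, C8-C6 and O7-C3. No bond has to be broken outright. With labels the whole reaction is `C[C:8]#[N+:4][O-:7].O=C1C=CC(=O)[CH:6]=[C:3]1F>>C[C:8]1=[N:4][O:7][C@:3]2(F)C(=O)C=CC(=O)[C@H:6]12`. In the oxide partner `C[C:8]#[N+:4][O-:7]`, C8 carries a methyl group and is triply bonded to N4, which has a formal positive charge; O7 on N4 has the formal negative charge. In the ring partner `O=C1C=CC(=O)[CH:6]=[C:3]1F`, C3 and C6 are the two ends of one carbon-carbon double bond; C3 carries the fluorine, C6 carries a hydrogen, and each of the two is attached to one of the carbonyl carbons. In the product `C[C:8]1=[N:4][O:7][C@:3]2(F)C(=O)C=CC(=O)[C@H:6]12`, C8-N4 drops to a double bond and C6-C3 drops to a single bond. C3 and C6 are then shared between the six-membered carbon ring and a newly closed five-membered ring that holds the nitrogen and the oxygen. At the transition state the reacting atoms C8, N4, O7, C3 and C6 form a ring of five atoms.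

The structures leave these questions open. Do C8-C6 and O7-C3 change in one stage or in two? Which of them, if either, is in front along the path? Where on the path does the transition state lie? How high is the barrier?

Two conventions are needed for the answer. On the energies, what follows is electronic energy at B3LYP-D3(BJ)/def2-SVP in the gas phase wherever nothing else is named, with each barrier counted from the complex of the two partners. On the bonding measures, the bond orders are of Wiberg's kind, in the IAO basis and the charges are IAO charges.

Start at the reactant end of the path and look at the two gaps that have to close, from the methyl-bearing carbon to C6 and from the oxide oxygen to the fluorinated carbon. 1% into the stretch of the path in which the bonds change, the electronic energy at B3LYP-D3(BJ)/def2-SVP in the gas phase stands at 7.2 kcal/mol above the complex of the two partners; C8-C6 is 2.57 Å long (bond order 0.05), O7-C3 is 2.51 Å long (0.06).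

The place of the saddle point comes next: the transition state lies at 33% of the stretch of the path in which the bonds change. By the calculation's own criterion, judged by how far the bond changes have come, the transition state is early.

Now go on beyond the saddle point and look at the same two contacts again, at both their lengths and their bond orders. 48% into the stretch of the path in which the bonds change, the electronic energy at B3LYP-D3(BJ)/def2-SVP in the gas phase stands at 11.1 kcal/mol above the complex of the two partners; C8-C6 is 1.94 Å long (bond order 0.56), O7-C3 is 2.13 Å long (0.36).

On the number of stages, along the path the bonds change in one stage. For each new bond the calculation also marks a midpoint of its change. For the carbon-carbon bond, C8-C6 is half changed at 43% of the stretch of the path in which the bonds change. For the carbon-oxygen bond, O7-C3 is half changed at 62% of that stretch. As for the sequence, along the path O7-C3 lags behind C8-C6.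

What remains is the height of the saddle point. The path's own top corresponds to a 14.5 kcal/mol barrier in electronic energy above the complex of the two partners at B3LYP-D3(BJ)/def2-SVP in the gas phase. A single-point energy on the same geometries yields a 16.5 kcal/mol barrier in electronic energy above the complex of the two partners at ωB97M-V/def2-TZVP//B3LYP-D3(BJ)/def2-SVP in the gas phase.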